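Start with what sits at the reacting atoms, and read it straight off the drawing: `O=[C:6]=[C:8](Cl)/[CH:3]=[CH:5]\[CH:9]=[CH2:4]>>O=[C:6]1[CH2:4][CH:9]=[CH:5][CH:3]=[C:8]1Cl`. The step drawn here, read from left to right, is a six-electron ring closure of a dienylketene to a cyclohexa-2,4-dienone.

What do you see at the ketene end of the chain? C6 is the ketene carbon: it carries the oxygen by a double bond, has a second double bond to C8, and bears no hydrogen. C8 bears the chlorine and is also bonded to C3. C3 is joined to C5 by a double bond, which is drawn cis, with C8 and C9 on the same side of it. Then comes a single bond from C5 to C9, and the C9-C4 double bond ends the chain. And the other end? C4 is a methylene end with two hydrogens, while C3, C5 and C9 each bear one hydrogen.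

Which bonds have to change? One bond forms, C6-C4, between the ketene carbon and the methylene end, and no bond breaks. Every other change is a change of order along the chain. C8-C3 rises to a double bond. C5-C9 rises to a double bond. C6-C8 drops to a single bond, C3-C5 drops to a single bond, and C9-C4 drops to a single bond. The carbon-oxygen double bond at C6 stays as drawn, and the chlorine stays on C8.

What do you have in the product? A six-membered ring is new, made of C6, C4, C9, C5, C3 and C8. C6 is now a carbonyl carbon in that ring, C4 a ring methylene between C6 and C9, and C8 a ring alkene carbon that keeps its chlorine beside the carbonyl.

Both barriers count from the reactant at its lowest located minimum, at B3LYP-D3(BJ)/def2-SVP, with geometries and harmonic frequencies of that level, as an ideal gas at 298.15 K and 1 atm; in this class one molecule passes through the saddle point. Added here are the changes in zero-point energy and thermal enthalpy and the entropy term, which is minus the temperature times the change in entropy. The barrier goes from 6.9 kcal/mol in electronic energy to 8.2 kcal/mol in free energy: by +1.3 kcal/mol. The entropy term alone comes to +2.3 kcal/mol: a single molecule keeps its translation and nearly all its rotation on the way to the saddle point. 66 reactions of the class are counted: their median correction is +1.3 kcal/mol, and four of five run from +0.7 kcal/mol to +2.1 kcal/mol; here it lies inside that range. For a further reaction of the class: its electronic barrier plus 1.3 kcal/mol, margin 0.8 kcal/mol: enough in at least four of five counted reactions. Here: 8.2 kcal/mol by the sum, 8.2 kcal/mol by the calculation: 0.0 kcal/mol apart, inside the margin.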